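I start with the drawing: `CC(C)(c1ccc(C(C)(C)C)[c:8]c1N(C[CH:1]=[CH2:6])C(=O)N[C@@H](C)c1ccccc1)C>>C(C)(C)(c1ccc(C(C)(C)C)[c:8]2c1N(C(N[C@H](c1ccccc1)C)=O)C[C@H:1]2[CH2:6])C`. C8 is the radical carbon of the aryl ring, and it carries no hydrogen. One neighbour of C8 bears a tert-butyl group. The other neighbour bears the nitrogen, and the ring carbon beyond that one bears a second tert-butyl group. The same nitrogen holds the allyl group. Its methylene is bonded to C1, the inner alkene carbon with one hydrogen, and C6 is the terminal methylene. A carbonyl group links this nitrogen to a second nitrogen. On that second nitrogen stands a carbon with methyl and phenyl groups, outside the bonds that change.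

Now the bonds. C1-C8 forms. C6-C1 becomes single. I mark no bond as breaking. In the product the unpaired electron sits on C6, and the new ring is fused to the aryl ring. As drawn, the step is an attack of an aryl radical on an allyl group that makes a five-membered ring.

How long is the new bond at the transition state? How much has the double bond stretched there? The computed structure shows C1-C8 of length 2.24 Å in the transition structure, against C1-C8 at 1.54 Å at the end of the path. I line up the alkene bond too: C6-C1 at 1.32 Å at the path's start, C6-C1 at 1.35 Å at the saddle, C6-C1 at 1.48 Å in the path's last minimum.

Now the energy. How high is the climb, and where does the step finish? The neural network potential OrbMol v2 produced energies and structures. Barriers start from the minimum on the reactant side, in gas-phase electronic energy. The computation returns a barrier that comes to 6.3 kcal/mol. For the step as a whole I write down a -23.6 kcal/mol reaction energy between the two end minima. The path was followed from a single initial conformer. The potential imitates ωB97M-V with def2-TZVPD.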